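`[H]/N=[CH:1]\C.[H]/N=[C:3](/C)[NH2:2]`

The question is which bonds change, and between which atoms, when the imine and the amidine of this step react. C1 of the imine `[H]/N=[CH:1]\C` bears a methyl group, H1 and a double bond to a nitrogen that carries one hydrogen; C3 of the amidine `[H]/N=[C:3](/C)[NH2:2]` bears a methyl group, the amino nitrogen N2 and a double bond to a nitrogen that also carries one hydrogen. The products are `[H]/N=[C:3](C)\[C:1](C)=N\[H]` and `[NH3:2]`. What changes in this step is this: a carbon-carbon bond forms, a hydrogen-nitrogen bond forms, a carbon-hydrogen bond breaks and a carbon-nitrogen bond breaks; the class of this step holds steps that start from two molecules, taken from a public data set and computed anew, that share one pattern of such changes with it. Of a structure only the changing bonds, and which of them have an atom in common, decide on membership; 10 non-hydrogen atoms is the largest member's size.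

The step joins the two molecules at their carbons. The C3-C1 bond forms between the imine carbon and the amidine carbon. The C3-N2 bond breaks, which takes the amino nitrogen off C3. The C1-H1 bond breaks and the N2-H1 bond forms, which carries H1 from carbon to nitrogen. At the saddle point C1, H1, N2 and C3 form a ring of four atoms. New in `[H]/N=[C:3](C)\[C:1](C)=N\[H]` is the C3-C1 bond: C1 now bears C3 where it bore H1, and C3 bears C1 where it bore N2. N2, with the former H1 as its third hydrogen, leaves as ammonia, `N`.

Both barriers are electronic energies in the gas phase, counted from the separated molecules, on geometries from B3LYP-D3(BJ)/def2-SVP. From B3LYP/def2-SVP to B3LYP-D3(BJ)/def2-SVP this step's barrier goes from 79.2 kcal/mol to 73.1 kcal/mol: by -6.1 kcal/mol. Among the 130 steps of its class computed alike the median move is -6.1 kcal/mol; between -7.7 kcal/mol and -4.8 kcal/mol lie eight of ten: this step lies inside that span. Take the barrier at B3LYP/def2-SVP of a next step computed alike and add the median of its class; the barrier at B3LYP-D3(BJ)/def2-SVP should lie within 1.6 kcal/mol of that: the sum lay that near in eight of ten or more of the steps counted. On this step itself the barrier at B3LYP/def2-SVP lies 6.1 kcal/mol from the one at B3LYP-D3(BJ)/def2-SVP; the median added brings it to 73.1 kcal/mol, 0.0 kcal/mol away: within the allowance. This step belongs to the 130 steps counted.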